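`C[N+:9](=[CH2:6])[N-:5]C(=O)C(F)(F)F.CC/[CH:2]=[CH:7]/C>>CC[C@@H:2]1[CH2:6][N:9](C)[N:5](C(=O)C(F)(F)F)[C@H:7]1C`

`C[N+:9](=[CH2:6])[N-:5]C(=O)C(F)(F)F.CO/[CH:2]=[CH:7]/C>>CO[C@H:2]1[CH2:6][N:9](C)[N:5](C(=O)C(F)(F)F)[C@@H:7]1C`

The two reactions shown share their class: either one, taken from left to right as drawn, is a 1,3-dipolar cycloaddition of an azomethine imine to an alkene.

The ethyl member and the methoxy member have the same azomethine imine on the left-hand side, and in both the alkene partner bears a methyl group on C7. In the azomethine imine, N9 carries a methyl group and a formal positive charge and is double-bonded to the methylene carbon C6. N5, bonded to N9, carries a formal negative charge and a trifluoroacetyl group. The alkene partner is an open chain with the double bond C2-C7, drawn trans. The right-hand side of each reaction is one molecule, built around a five-membered ring of three carbon atoms and two nitrogen atoms. Two bonds are new on that side: C6-C2 and N5-C7. C6-N9 drops to a single bond, and C2-C7 drops to a single bond. The formal charges are gone, with N9 and N5 neutral in the ring, which runs from C2 through C6, N9, N5 and C7 back to C2. The one group that is changed sits on C2: an ethyl group in the ethyl member, and a methoxy group, bonded through its oxygen atom, in the methoxy member. On the left-hand side this group stands directly on the alkene carbon C2, an atom whose bonds change, and next to C7. On the right-hand side it stands on the same atom, now the ring carbon bonded to C6 and C7.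

The structures of reactants and products were optimised once, in the gas phase, and both media use them; what is compared throughout is the electronic reaction energy at B3LYP-D3(BJ)/def2-SVP; lower means more negative or less positive, and a lower member is named only where the two differ by more than 1.0 kcal/mol; either member's reaction energy is a difference between the separate, relaxed molecules of the two sides: right-hand side less left-hand side.

The ethyl member's reaction energy in the gas phase amounts to -46.7 kcal/mol, the methoxy member's to -41.8 kcal/mol: the ethyl member is lower in reaction energy by 4.9 kcal/mol.

In a conductor-like polarizable continuum model of toluene the reaction energy of the ethyl member is -44.5 kcal/mol and that of the methoxy member -39.5 kcal/mol: the ethyl member is lower in reaction energy by 5.0 kcal/mol.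

On paper, the methoxy member's reaction forwards and the ethyl member's backwards add up to an exchange, whose energy is the methoxy member's reaction energy less the ethyl member's.

On going from the gas phase to the conductor-like model of toluene the reaction energy of the ethyl member shifts by +2.2 kcal/mol, the one of the methoxy member by +2.3 kcal/mol; the difference reads +4.9 kcal/mol in the gas phase and +5.0 kcal/mol in the conductor-like model of toluene and so changes by 0.1 kcal/mol.

The count for this class covers 288 pairs built from 303 reactions: a pair's difference changes by a median of 0.4 kcal/mol, against 2.9 kcal/mol for a reaction energy alone, both as sizes; in eight pairs out of ten the change is 0.8 kcal/mol or less; 200 pairs can be ranked in the gas phase, and in the conductor-like model of toluene the ranking is unchanged in 184, reversed in none and lost, as too close, in 16; this pair is one of the pairs counted for the class.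

On a further pair from this class, no correction is applied: the difference in the gas phase is taken over in the conductor-like model of toluene, and eight times out of ten that misses by 0.8 kcal/mol or less; in 184 of the 200 ranked pairs the lower member stays the same; single reaction energies are shifted at least twice as much, 2.9 kcal/mol against 0.4 kcal/mol in the median; agreement between the two settings is counted; the accuracy of the continuum model is a separate matter.

For this pair the rule is off by 0.1 kcal/mol, a miss within the 0.8 kcal/mol that covers eight pairs in ten; in the gas phase as in the conductor-like model of toluene, the lower reaction energy belongs to the ethyl member.

How often such an estimate holds was counted on some computed cases of the class; for further cases it may hold less often.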